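Bonds to make and break in `COC(=O)[CH:5]=[N+:2]=[N-:8].C[C:4](C)=[N:9]C(F)(F)F>>COC(=O)[C@@H:5]1[N:2]=[N:8][N:9](C(F)(F)F)[C:4]1(C)C`: C5-C4 and N8-N9 form, and the list of bonds to break is empty. The step drawn here, read from left to right, is a 1,3-dipolar cycloaddition of a diazo compound to an imine.

Start with the partners. The diazo compound is `COC(=O)[CH:5]=[N+:2]=[N-:8]`. Its reacting chain runs C5, N2, N8, with N8 at the terminus. C5 carries one hydrogen and a methyl ester group, attached through the carbonyl carbon. N2 bears the formal positive charge and N8 the formal negative charge, and as drawn N2 has a double bond to each of its two neighbours. The imine is `C[C:4](C)=[N:9]C(F)(F)F`. C4 carries two methyl groups and the double bond to N9, and it has no hydrogen. N9 carries the trifluoromethyl group, attached through that group's carbon.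

Now the connections. C5, the carbon end of the diazo chain, bonds to C4, the carbon of the imine. N8, the nitrogen end of the chain, bonds to N9. C5-N2 drops to a single bond, and C4-N9 drops to a single bond. N2-N8 is drawn as a double bond on both sides of the arrow. At the saddle point the reacting atoms form a ring of five atoms, and the ester carbonyl group there is s-trans to the C5-N2 bond.

New in the product, `COC(=O)[C@@H:5]1[N:2]=[N:8][N:9](C(F)(F)F)[C:4]1(C)C`, is a five-membered ring of two carbons and three nitrogens in a row, and both formal charges are gone. C5 now bears the ester group and its hydrogen as a drawn stereocentre, C4 bears its two methyl groups as a ring carbon with no hydrogen, and N9 bears the trifluoromethyl group with three single bonds.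

Gas phase, electronic energies, barriers from the separated molecules; the geometries come from B3LYP-D3(BJ)/def2-SVP. This step's barrier is 17.4 kcal/mol at B3LYP-D3(BJ)/def2-SVP and 20.5 kcal/mol at ωB97M-V/def2-TZVP: it moves by +3.1 kcal/mol. Eight of ten of the 46 steps of its class computed alike show a move between +1.9 kcal/mol and +4.0 kcal/mol, with a median of +3.2 kcal/mol: this step lies inside that span. A next step of this class computed alike: its barrier at B3LYP-D3(BJ)/def2-SVP plus the class's median, give or take 1.3 kcal/mol, is what to expect at ωB97M-V/def2-TZVP: it held in eight of ten or more of these steps. This step's own sum, 20.6 kcal/mol, misses its barrier at ωB97M-V/def2-TZVP by 0.1 kcal/mol: within the allowance; without the median added the miss is 3.1 kcal/mol; this step is one of the 46 steps counted.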